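Notes for later. Start with the alkyne `CC(C)(C)[C:8]#[CH:6]`: C8 carries the tert-butyl group, and C6, at the other end of the triple bond, carries one hydrogen. The other partner is `C[S:5][OH:1]`: S5 holds a methyl group and O1, and O1 holds H1. The reaction as drawn: `CC(C)(C)[C:8]#[CH:6].C[S:5][OH:1]>>CC(C)(C)[C:8](=[CH2:6])[S@:5](C)=[O:1]`.

The step drawn here, read from left to right, is a syn addition of a sulfenic acid to an alkyne over five centres, giving the vinyl sulfoxide.

Reading the bonds off the drawing: two bonds form, C6-H1 and C8-S5, and one breaks, O1-H1. So H1 leaves O1 and ends up on C6, which becomes a methylene end with two hydrogens. S5 ends up on C8, the carbon that bears the tert-butyl group. O1 stays on S5, and so does the methyl group, which gives sulfur three neighbours in the drawn product. The sulfur-oxygen link is drawn single in the partner and double in the product. The carbon-carbon triple bond of the alkyne is drawn as a double bond in the product. The five atoms at the centre of all this are H1, O1, S5, C8 and C6. Things to settle on the way are the place of the transition state and the order of the bond changes.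

Conventions for these notes: unless the sentence names something else, read every energy as electronic energy at B3LYP-D3(BJ)/def2-SVP in the gas phase and every barrier as measured from the complex of the two partners. Also, the charges are IAO charges and the bond orders are of Wiberg's kind, in the IAO basis.

The atoms to watch along the path are H1, O1, C6, S5 and C8. In the calculation, 1% into the stretch of the path in which the bonds change, the electronic energy at B3LYP-D3(BJ)/def2-SVP in the gas phase stands at 7.5 kcal/mol above the complex of the two partners; C6-H1 is 1.88 Å long (bond order 0.07), C8-S5 is 2.88 Å long (0.06), O1-H1 is 0.99 Å long (0.79).

Take the same three bonds again, C6-H1, C8-S5 and O1-H1. 50% into that stretch the energy stands at 17.0 kcal/mol; C6-H1 is 1.51 Å long (bond order 0.29), C8-S5 is 2.43 Å long (0.32), O1-H1 is 1.10 Å long (0.58).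

The path goes on beyond the point at 50% of that stretch: the energy there is still 31.0 kcal/mol above the minimum at the product end of the path. The calculation finds a reaction energy of -14.0 kcal/mol at B3LYP-D3(BJ)/def2-SVP in the gas phase, in electronic energy, between the minima at the two ends of the path.

Where does the transition state lie? The transition state lies at 53% of the stretch of the path in which the bonds change. How high does that saddle point stand? The climb comes out as a barrier of 17.2 kcal/mol at B3LYP-D3(BJ)/def2-SVP in the gas phase, in electronic energy, above the complex of the two partners. Beside it stands a barrier of 19.8 kcal/mol at ωB97M-V/def2-TZVP//B3LYP-D3(BJ)/def2-SVP in the gas phase, in electronic energy, above the complex of the two partners.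

How far have the three bonds come at that saddle point? The three forming and breaking bonds have made 41% of their change in bond order at the transition state, on average: by that measure (under 40% early, over 60% late) it is central; where it lies on the way, in per cent of the stretch, is another measure.

Do O1-H1 and C6-H1 change together or one after the other? Along the path O1-H1 and C6-H1 change together. Along the path the bonds change in one stage.

Where in the stretch does each of the three bonds reach the middle of its change? C6-H1 reaches half of its change at 56% of the stretch of the path in which the bonds change, C8-S5 reaches half of its change at 56% of that stretch, and O1-H1 reaches half of its change at 55% of that stretch. A basis as small as def2-SVP describes oxidised sulfur poorly. This step's reaction energy is better taken from ωB97M-V/def2-TZVP, which on the same geometries gives -21.6 kcal/mol.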